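The groups at the reacting atoms can be read straight off the drawing: `[BH3-:5][NH3+:4].CC(C)OC[C:9](C)=[O:3]>>[BH2:5][NH2:4].CC(C)OC[C@@H:9](C)[OH:3]`. The step drawn here, read from left to right, is a transfer of two hydrogens from an amine borane to a carbonyl group.

In the amine borane, which is ammonia borane, B5 and N4 are joined by a single bond and each carries three hydrogens. The drawing puts a formal negative charge on B5 and a formal positive charge on N4. This molecule holds no carbon. One hydrogen on N4 takes part, H4, and one on B5, H5. The other four stay where they are.

The second molecule is an open-chain ketone. Its carbonyl carbon C9 carries O3 through a double bond, with a methyl group on one side and a methylene group on the other. That methylene group leads to an ether oxygen, which carries an isopropyl group. Neither C9 nor O3 has a hydrogen of its own in the ketone.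

H4-N4 breaks and H4-O3 forms, so H4 passes from nitrogen to oxygen. B5-H5 breaks and H5-C9 forms, so H5 passes from boron to carbon. C9-O3 drops to a single bond. B5 and N4 stay bonded to each other, and that bond is drawn single on both sides.

The new alcohol has C9 bearing the former H5, a hydroxyl group made of O3 and the former H4, the methyl group and the methylene group. With four different groups on it, C9 is a stereocentre, drawn as one configuration. The boron product has two hydrogens on B5 and two on N4, and neither atom carries a formal charge.

Geometries from B3LYP-D3(BJ)/def2-SVP; on them electronic energies in the gas phase, barriers from the complex of the two partners. The barriers here count from the complex to which the two molecules first bind: at B3LYP-D3(BJ)/def2-SVP it lies 14.9 kcal/mol below them, and from them the barrier would read -0.2 kcal/mol, a negative number. Keep basis-set superposition in mind: with a double-zeta basis, partners that sit close use each other's basis functions, so the complex and the saddle point both come out a few kcal/mol too low relative to the separated molecules. The barrier of this step: 14.7 kcal/mol at B3LYP-D3(BJ)/def2-SVP; 17.4 kcal/mol at ωB97M-V/def2-TZVP; the move, +2.7 kcal/mol. For that change the class's median is +3.4 kcal/mol over 155 steps computed alike; eight of ten lie between +2.4 kcal/mol and +4.3 kcal/mol; this step lies inside that span. Add the class's median to a barrier at B3LYP-D3(BJ)/def2-SVP: in eight of ten or more of these steps the sum lay within 1.0 kcal/mol of the barrier at ωB97M-V/def2-TZVP; on a next step of the class allow for as much. For this step too the sum came within the allowance: 18.1 kcal/mol, 0.7 kcal/mol from its barrier at ωB97M-V/def2-TZVP; without the median added the miss is 2.7 kcal/mol; this step is one of the 155 steps counted.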